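`C[C:8]1(C)[CH2:2][O:4][C@H:7]1O`

The bonds that have to be broken are C8-C2 and C7-O4, in the reaction `C[C:8]1(C)[CH2:2][O:4][C@H:7]1O>>C[C:8](C)=[CH:7]O.[O:4]=[CH2:2]`. A class here gathers steps in which the same bonds change; in this step a carbon-carbon bond breaks, a carbon-oxygen bond breaks, a carbon-carbon single bond becomes a double bond and a carbon-oxygen single bond becomes a double bond; its fellow members are steps that start from one molecule, from two public data sets, recomputed here. In the steps of one class the same bonds change and the same ones share an atom; the members have at most 9 non-hydrogen atoms. The reactant `C[C:8]1(C)[CH2:2][O:4][C@H:7]1O` is an oxetane whose four-membered ring runs from C8 through C2 and O4 to C7 and closes back on C8. C8 is a quaternary carbon bearing two methyl groups, and C2 is a methylene carbon. C7 is a hemiacetal carbon and a stereocentre: it bears one hydrogen and a hydroxyl group and is bonded to the ring oxygen O4. C8-C2 and C7-O4 share no atom. C8-C7 rises to a double bond, and C2-O4 rises to a double bond. At the saddle point these reacting atoms form a ring of four atoms. One molecule gives two: the enol `C[C:8](C)=[CH:7]O`, with the two methyl groups on C8 and the hydrogen and hydroxyl group on C7 at the ends of its new double bond, and formaldehyde `[CH2:2]=[O:4]`, with C2 as its carbonyl carbon and O4 as its carbonyl oxygen. On geometries from B3LYP-D3(BJ)/def2-SVP throughout: electronic energies in the gas phase, with barriers from the minimum at the reactant end of the path. This step's barrier reads 55.9 kcal/mol at B3LYP-D3(BJ)/def2-SVP and 57.8 kcal/mol at ωB97M-V/def2-TZVP, a move by +1.9 kcal/mol. Eight of ten of the 99 steps of its class computed alike show a move between +1.7 kcal/mol and +5.4 kcal/mol, with a median of +3.8 kcal/mol: this step lies inside that span. What carries over to a next step computed alike is the barrier at B3LYP-D3(BJ)/def2-SVP plus the class's median, with an allowance of 2.1 kcal/mol, as an estimate of the barrier at ωB97M-V/def2-TZVP: in the class itself that held for eight of ten or more of the steps. This step's own barriers, 55.9 kcal/mol at B3LYP-D3(BJ)/def2-SVP and 57.8 kcal/mol at ωB97M-V/def2-TZVP, differ by 1.9 kcal/mol; once the median is added the distance is 1.9 kcal/mol (the sum: 59.7 kcal/mol): within the allowance. The 99 steps counted include this step.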